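The ring of atoms in which the bonds change has six members at the saddle point of the reaction `C=C(N)[CH:5]=[CH2:2].C[CH2:8][CH3:7]>>C[CH:8]=[CH2:7].C=C(N)[CH2:5][CH3:2]`: C5, H8, C8, C7, H7 and C2. Two carbon-hydrogen bonds form, two carbon-hydrogen bonds break, a carbon-carbon single bond becomes a double bond and a carbon-carbon double bond becomes a single bond: this pattern the step shares with the other members of its class, steps that start from two molecules, all from a public data set, all recomputed at one level. In the steps of one class the same bonds change and the same ones share an atom; the members have at most 10 non-hydrogen atoms. One reactant is a butadiene with an amino group on an inner carbon; the other is propane. In the butadiene, the double bond C5-C2 joins C2, a terminal methylene carbon, to C5, an inner carbon with one hydrogen. C5 also bears the alkene carbon that carries the amino group and a methylene end. In propane, C8 is the central methylene carbon: it bears the methyl group outside the ring and holds H8. C7 is a terminal methyl carbon and holds H7. C8-H8 breaks and H8-C5 forms. C7-H7 breaks and H7-C2 forms. C8-C7 rises to a double bond, and C5-C2 drops to a single bond. One product is propene, in which C8 bears its methyl group and one hydrogen and C7 is a methylene end. The other is an amino-substituted butene in which C5 is now a methylene carbon and C2 a methyl carbon. B3LYP-D3(BJ)/def2-SVP for energies, geometries and harmonic frequencies alike, ideal gases at 298.15 K and 1 atm each; in this class two molecules meet at the saddle point, and barriers count from the separated molecules. From electronic to Gibbs free energy a barrier adds three changes: zero-point energy, thermal enthalpy, and entropy times minus the temperature. +8.4 kcal/mol: that is the correction of this step, whose barrier is 43.4 kcal/mol in electronic energy and 51.8 kcal/mol in free energy. Two molecules become one unit at the saddle point, so free motion turns into vibration: the entropy term alone comes to +12.4 kcal/mol. 74 steps of the class are counted: their median correction is +8.1 kcal/mol, and four of five run from +7.2 kcal/mol to +9.0 kcal/mol; this step's correction lies inside that range. To estimate a further step of this class, add 8.1 kcal/mol to its electronic barrier and expect to be within 0.9 kcal/mol, as for at least four in five counted steps. For this step the sum is 51.5 kcal/mol, the computed barrier 51.8 kcal/mol: a gap of 0.3 kcal/mol, inside the margin. This step's electronic barrier is better taken from ωB97M-V/def2-TZVP, which on the same geometries gives 51.8 kcal/mol.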